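`CN(C)[C:7](=[CH2:2])[O:6][CH2:1]/[CH:5]=[CH:4]/C(F)F`

Notes to self on what "the barrier" means for this rearrangement. Bonds to track: C2-C4 forms and O6-C1 breaks. Alongside these, C7-O6 rises to a double bond, C1-C5 rises to a double bond, C2-C7 drops to a single bond, and C5-C4 drops to a single bond. The reactant is `CN(C)[C:7](=[CH2:2])[O:6][CH2:1]/[CH:5]=[CH:4]/C(F)F`, the product `CN(C)[C:7]([CH2:2][C@@H:4](C(F)F)[CH:5]=[CH2:1])=[O:6]`. Reading the labels round: C2, C7, O6, C1, C5, C4, and back to C2 through the new bond. The reacting atoms form a ring of six atoms at the transition state, and the calculated shape of that ring is a boat. C7 carries the dimethylamino group, C4 carries the difluoromethyl group and becomes a stereocentre in the product.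

Only one molecule reacts, and there is one saddle point. How high is it? From which minimum is the height counted? And what does the same geometry give at other levels?

Convention before any energy: unless something else is named, an energy here is an electronic energy at ωB97M-V/def2-TZVP on geometries from B3LYP-D3(BJ)/def2-SVP in the gas phase, and a barrier is counted from the reactant at its lowest located minimum. With that convention the calculation finds a 26.8 kcal/mol barrier in electronic energy above the reactant at its lowest located minimum at ωB97M-V/def2-TZVP//B3LYP-D3(BJ)/def2-SVP in the gas phase.

Now the starting point of the count. The path from the saddle point back toward the reactant ends in a minimum of its own, and this is a second possible zero. Counted from there, the same saddle point has a 23.9 kcal/mol barrier in electronic energy above the minimum at the reactant end of the path at ωB97M-V/def2-TZVP//B3LYP-D3(BJ)/def2-SVP in the gas phase. Same saddle point, two correct numbers; always write down which zero is meant.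

Now the level of theory, geometries kept fixed. Side by side: on the geometries optimised at B3LYP-D3(BJ)/def2-SVP, the saddle point's and those of the minima on both sides, the barrier in electronic energy above the reactant at its lowest located minimum in the gas phase comes to 19.7 kcal/mol at B3LYP-D3(BJ)/def2-SVP, 18.2 kcal/mol at B3LYP-D3(BJ)/6-31G(d), 22.3 kcal/mol at PBE0-D3(BJ)/def2-SVP and 26.8 kcal/mol at ωB97M-V/def2-TZVP. Against the level of the geometry itself, going from B3LYP-D3(BJ)/def2-SVP to B3LYP-D3(BJ)/6-31G(d)//B3LYP-D3(BJ)/def2-SVP, in electronic energy in the gas phase, lowers the barrier, counted from the reactant at its lowest located minimum, by 1.5 kcal/mol. With the other functional in the same basis, going from B3LYP-D3(BJ)/def2-SVP to PBE0-D3(BJ)/def2-SVP//B3LYP-D3(BJ)/def2-SVP, in electronic energy in the gas phase, raises the barrier, counted from the reactant at its lowest located minimum, by 2.6 kcal/mol.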